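Bonds to make and break in `O=C[C@@H:2]1[CH2:5][C:3](c2ccccc2)=[N:8]1>>O=C/[CH:2]=[N:8]\[C:3](c1ccccc1)=[CH2:5]`, by label. C5-C2 breaks. C5-C3 rises to a double bond, N8-C2 rises to a double bond, and C3-N8 drops to a single bond. So one bond is lost, none forms between new partners, and three change order.

The step drawn here, read from left to right, is a four-electron ring opening of a 1-azetine.

Reading the left side: the ring holds four atoms, C2, C5, C3 and N8. C2 carries the formyl group, C3 carries the phenyl group, and C5 is a ring methylene. On the right, the open chain runs C2, N8, C3, C5, with both groups still in place and C5 now a methylene end.

The saddle point and the minima on both sides were optimised at B3LYP-D3(BJ)/def2-SVP, and the saddle point has the formyl group s-cis to the forming N8-C2 double bond. Every other level in these notes is a single point on those geometries. Open questions for later me: how high is the barrier at each level? What is the reaction energy at each level? How far does each barrier sit from the one at the geometry's own level? I'll keep the levels in one fixed order, so the paragraphs line up.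

Convention for everything below: barriers are counted from the reactant at its lowest located minimum; unless something else is named they are given in electronic energy, in the gas phase, at B3LYP-D3(BJ)/def2-SVP.

The geometry's own level gives a 31.4 kcal/mol barrier in electronic energy above the reactant at its lowest located minimum at B3LYP-D3(BJ)/def2-SVP in the gas phase. The first single point on my list yields a 35.9 kcal/mol barrier in electronic energy above the reactant at its lowest located minimum at M06-2X/6-311+G(d,p)//B3LYP-D3(BJ)/def2-SVP in the gas phase. Next comes a 37.2 kcal/mol barrier in electronic energy above the reactant at its lowest located minimum at ωB97X-D/6-311+G(d,p)//B3LYP-D3(BJ)/def2-SVP in the gas phase. The third single point has a 38.0 kcal/mol barrier in electronic energy above the reactant at its lowest located minimum at ωB97X-D/def2-SVP//B3LYP-D3(BJ)/def2-SVP in the gas phase. The fourth has a 37.1 kcal/mol barrier in electronic energy above the reactant at its lowest located minimum at ωB97X-D/def2-TZVP//B3LYP-D3(BJ)/def2-SVP in the gas phase.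

Now the two ends of the step, reactant ring against open chain. The geometry's own level gives a reaction energy in electronic energy between the separate, relaxed molecules of the two sides at B3LYP-D3(BJ)/def2-SVP in the gas phase that comes to -0.9 kcal/mol. The first single point yields a reaction energy in electronic energy between the separate, relaxed molecules of the two sides at M06-2X/6-311+G(d,p)//B3LYP-D3(BJ)/def2-SVP in the gas phase that comes to 2.9 kcal/mol. Next comes a reaction energy in electronic energy between the separate, relaxed molecules of the two sides at ωB97X-D/6-311+G(d,p)//B3LYP-D3(BJ)/def2-SVP in the gas phase that comes to 4.8 kcal/mol. The third single point has a reaction energy in electronic energy between the separate, relaxed molecules of the two sides at ωB97X-D/def2-SVP//B3LYP-D3(BJ)/def2-SVP in the gas phase that comes to 5.2 kcal/mol. The fourth has a reaction energy in electronic energy between the separate, relaxed molecules of the two sides at ωB97X-D/def2-TZVP//B3LYP-D3(BJ)/def2-SVP in the gas phase that comes to 4.4 kcal/mol.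

Last, the shifts in the barrier against the geometry's own level, in that same order. For the first single point, going from B3LYP-D3(BJ)/def2-SVP to M06-2X/6-311+G(d,p)//B3LYP-D3(BJ)/def2-SVP, in electronic energy in the gas phase, raises the barrier, counted from the reactant at its lowest located minimum, by 4.5 kcal/mol. For the second, going from B3LYP-D3(BJ)/def2-SVP to ωB97X-D/6-311+G(d,p)//B3LYP-D3(BJ)/def2-SVP, in electronic energy in the gas phase, raises the barrier, counted from the reactant at its lowest located minimum, by 5.9 kcal/mol. For the third, going from B3LYP-D3(BJ)/def2-SVP to ωB97X-D/def2-SVP//B3LYP-D3(BJ)/def2-SVP, in electronic energy in the gas phase, raises the barrier, counted from the reactant at its lowest located minimum, by 6.7 kcal/mol. For the fourth, going from B3LYP-D3(BJ)/def2-SVP to ωB97X-D/def2-TZVP//B3LYP-D3(BJ)/def2-SVP, in electronic energy in the gas phase, raises the barrier, counted from the reactant at its lowest located minimum, by 5.7 kcal/mol.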